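Take the drawing as it stands: `CC(=O)O[C:8](/[CH:3]=[CH:9]/CCC[CH:4]=[CH2:6])=[CH2:1]>>CC(=O)O[C:8]1=[CH:3][C@H:9]2CCC[C@@H:4]2[CH2:6][CH2:1]1`. An acetoxy group sits on C8, an inner carbon of the diene, and the diene end beside it, C1, is a bare methylene. The far diene end, C9, carries a chain of three methylene groups, and that chain runs to C4, which bears a hydrogen and is doubly bonded to the terminal methylene C6. As drawn, from left to right, this step is an intramolecular Diels-Alder reaction.

The molecule on the left is one open chain with no ring. Its diene runs C1, C8, C3, C9, with double bonds at C8-C1 and C3-C9, and its lone alkene is C4-C6. The molecule on the right holds two fused rings: a six-membered ring made of C1, C8, C3, C9, C4 and C6, and a five-membered ring made of C9, C4 and the three chain carbons. They share C9-C4. Two bonds are new on the product side: C9-C4 forms and C1-C6 forms. Three double bonds are gone: C8-C1 drops to a single bond, C3-C9 drops to a single bond, and C4-C6 drops to a single bond. C3-C8 rises to a double bond, with the acetoxy group on its C8 end. C9 and C4 are now the two ring-fusion carbons, each with one hydrogen, and C1 and C6 are ring methylene groups.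

Energies, geometries and harmonic frequencies alike come from B3LYP-D3(BJ)/def2-SVP, gas phase; in this class one molecule becomes another; both reaction energies are differences between the reactant and the product, each at its lowest located minimum, product side less reactant side; 298.15 K, every species an ideal gas at 1 atm. A correction of +7.6 kcal/mol leads from this step's reaction energy of -34.0 kcal/mol in electronic energy to -26.4 kcal/mol in free energy. Of this correction +2.4 kcal/mol is zero-point energy and thermal enthalpy and +5.2 kcal/mol the entropy term. Across all classes, over 14,077 computed steps in which one molecule becomes another (none larger than 26 non-hydrogen atoms), the middle one of the corrections is 0.0 kcal/mol; four in five stay between -1.7 kcal/mol and +2.8 kcal/mol; for a step whose class is not counted, that gives: the electronic reaction energy as it stands, margin 2.8 kcal/mol. Counting this class alone, 360 steps give a median correction of +7.5 kcal/mol, four in five between +6.3 kcal/mol and +9.1 kcal/mol; this step lies inside that range. The finer rule puts the reaction energy in free energy of a further step of the class at its electronic reaction energy plus 7.5 kcal/mol, margin 1.6 kcal/mol, as far as that range reaches from the median; the two margins come from how far the corrections scatter; the error of the level itself is in neither. On this step the coarser rule adds nothing: -34.0 kcal/mol against -26.4 kcal/mol computed, 7.6 kcal/mol apart, outside the coarser rule's margin of 2.8 kcal/mol. The class's rule on this step: -34.0 kcal/mol plus 7.5 kcal/mol gives -26.5 kcal/mol, 0.1 kcal/mol from the computed -26.4 kcal/mol, inside the class's margin of 1.6 kcal/mol; the nearer estimate is the class's.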